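`[CH:4]#[N+:5][NH-:6].CC(=O)N(C)[C:3](C)=[CH2:7]>>CC(=O)N(C)[C@@:3]1(C)[NH:6][N:5]=[CH:4][CH2:7]1` shows a three-atom dipole, a carbon-nitrogen triple bond whose cationic nitrogen bears an anionic amino end, adding across the terminal double bond of an enamide; C4-C7 forms and N6-C3 forms, and a five-membered ring results. Is it the central, formally cationic nitrogen of the dipole whose charge turns more negative than that of any other reacting atom on the way to the transition state?

In the naming used below, partner A is `[CH:4]#[N+:5][NH-:6]`, which bears C4, N5 and N6, and partner B is `[CH2:7]=[C:3](C)N(C)C(C)=O`, which bears C3 and C7. For these two molecules, the reactant end of the path is one complex in which the two partners lie side by side.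

Reactant end of the path, transition state, product end: in that order, the labelled atoms' IAO charges, at B3LYP-D3(BJ)/def2-SVP, in e: C4 -0.20, -0.16, -0.04; N5 0.18, 0.06, -0.18; N6 -0.41, -0.43, -0.28; C7 -0.35, -0.35, -0.27; C3 0.14, 0.16, 0.22.

N5 is the middle atom of partner A, drawn with the positive formal charge between the terminal carbon and the anionic nitrogen, and on the way to the transition state N5 has become more negative by 0.12 e: the largest such shift among the labelled atoms. Most of the shift in charge on the labelled atoms comes after the transition state.

The Wiberg bond orders (IAO basis, at B3LYP-D3(BJ)/def2-SVP) of the bonds that change, again at the reactant end of the path, the transition state and the product end: C4-C7 0.00, 0.32, 1.02; N6-C3 0.00, 0.12, 0.97; C4-N5 2.24, 2.03, 1.85; C7-C3 1.87, 1.57, 0.97; N5-N6 1.55, 1.48, 1.10.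

C4-C7 joins the terminal carbon of partner A to the methylene end of partner B, whereas N6-C3 joins the anionic nitrogen to the alkene carbon that bears the methyl group and the amide nitrogen; at the transition state C4-C7, which forms, has gone through 31% of its change in bond order, the most among the bonds that form or break, and N6-C3, which forms, through 12%, the least. Both molecules must leave their resting shapes to bring these four atoms into contact, and to reach its shape at the transition state partner A needs 12.6 kcal/mol of electronic energy and partner B 5.2 kcal/mol at B3LYP-D3(BJ)/def2-SVP in the gas phase: the larger part of the distortion is partner A's. Added up over the changing bonds that end at one atom, the Wiberg orders at the reactant end of the path, at the transition state and at the product end come to: N5 (C4-N5 and N5-N6): 3.79, 3.51, 2.95, at the transition state neither lowest nor highest by as much as 0.10.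

For the ring closure through C4-C7 and N6-C3 the calculation gives a barrier in electronic energy above the separated molecules at ωB97M-V/def2-TZVP//B3LYP-D3(BJ)/def2-SVP in the gas phase that comes to 10.4 kcal/mol.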